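`Clc1ccc([C:3]2(c3ccc(Cl)cc3)[N:2]=[N:4][CH2:7][S:1]2)cc1`

Start with C3, and take a pencil if you like. This carbon carries two chlorophenyl groups, and its other two bonds go to N2 and S1. What is bonded to S1? C3 on one side and C7 on the other. C7 is a methylene carbon with two hydrogens, and its remaining bond goes to N4. N2 and N4 are joined by a double bond. The reactant is a five-membered ring.

Here is the step as drawn: `Clc1ccc([C:3]2(c3ccc(Cl)cc3)[N:2]=[N:4][CH2:7][S:1]2)cc1>>Clc1ccc([C-:3](c2ccc(Cl)cc2)[S+:1]=[CH2:7])cc1.[N:2]#[N:4]`.

The step drawn here, read from left to right, is a loss of dinitrogen from a 2,5-dihydro-1,3,4-thiadiazole to a reactive thiocarbonyl ylide, which goes on to a thiirane in the Barton-Kellogg olefination.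

Now read the two sides against each other, atom by atom. C7-N4 breaks, and N2-C3 breaks, so the ring opens in two places. What leaves? N2 and N4, as a molecule of their own, and N4-N2 is drawn as a triple bond on the right. What stays? You still find both chlorophenyl groups on C3, and C7 keeps its two hydrogens. S1 remains bonded to both carbons, and C7-S1 rises to a double bond in the drawing. The right-hand side also carries formal charges, negative on C3 and positive on S1.

Now you can walk along the path, and two conventions come in here. Unless something else is named, an energy here is an electronic energy at B3LYP-D3(BJ)/def2-SVP in the gas phase, and a barrier is counted from the minimum at the reactant end of the path. By bond order is meant the Wiberg bond order in the IAO basis, by charge the IAO charge.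

Keep your eye on C7-N4 and N2-C3. 2% into the stretch of the path in which the bonds change, the electronic energy at B3LYP-D3(BJ)/def2-SVP in the gas phase stands at 3.9 kcal/mol above the minimum at the reactant end of the path; C7-N4 is 1.47 Å long (bond order 0.99), N2-C3 is 1.62 Å long (0.85).

Where does the transition state lie? The transition state comes at 49% of the stretch of the path in which the bonds change.

And how high is it? The calculation finds a barrier in electronic energy above the minimum at the reactant end of the path at B3LYP-D3(BJ)/def2-SVP in the gas phase that comes to 19.4 kcal/mol. Beside it stands a barrier in electronic energy above the minimum at the reactant end of the path at ωB97M-V/def2-TZVP//B3LYP-D3(BJ)/def2-SVP in the gas phase that comes to 24.9 kcal/mol.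

How much of their change have the two breaking bonds made at the transition state? The two breaking bonds have made 55% of their change in bond order at the transition state, on average: by that measure (under 40% early, over 60% late) it is central; where it lies on the way, in per cent of the stretch, is another measure. Along the path the bonds change in one stage.

Now look at C7-N4 and N2-C3 once again, and then at what you have in front of you. 50% into the stretch of the path in which the bonds change, the electronic energy at B3LYP-D3(BJ)/def2-SVP in the gas phase stands at 19.4 kcal/mol above the minimum at the reactant end of the path; C7-N4 is 1.89 Å long (bond order 0.52), N2-C3 is 2.20 Å long (0.35).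

At 50% of that stretch the path is not yet at its end: the energy there lies 20.2 kcal/mol above the minimum at the product end of the path. The step as a whole has a -0.8 kcal/mol reaction energy in electronic energy between the minima at the two ends of the path at B3LYP-D3(BJ)/def2-SVP in the gas phase.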